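The drawn reaction, `CC/[CH:7]=[CH:8]/[CH:9]=[O:5].[CH2:2]=[CH2:3]>>CC[C@@H:7]1[CH:8]=[CH:9][O:5][CH2:3][CH2:2]1`, places an ethyl group on C7 and the carbonyl oxygen O5 on C9, while C2 and C3 of the alkene carry hydrogens alone. C8 stands between C7 and C9 and bears a single hydrogen. Two bonds must form, C7-C2 and O5-C3. The product as drawn holds a six-membered ring with one oxygen in it. In that ring C8-C9 rises to a double bond, while C7-C8 and C9-O5 each drop to a single bond. C2-C3 drops to a single bond too.

As drawn, from left to right, this step is a hetero-Diels-Alder reaction of a heterodiene with an alkene.

From these structures the forecaster reasoned that both new bonds would form in a single event. One transition state and no intermediate should then lie on the path. The forecaster thought that orbital matching with an unpolarised alkene would be only modest. It argued that the ethyl group on C7 should help only slightly. It reasoned that a carbonyl oxygen in place of a terminal methylene should raise the barrier above that of the all-carbon parent reaction. The forecaster expected C7-C2 to change before O5-C3, since C7 should carry the larger orbital coefficient and that bond should be the stronger one. The transition state was thought to be central, since the forecaster expected a moderately exothermic reaction.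

Here the level is B3LYP-D3(BJ)/def2-SVP in the gas phase, energies are told in electronic energy and a barrier is measured from the complex of the two partners, save where something else is named. Charges are IAO charges and bond orders are Wiberg bond orders in the IAO basis. For the atom pairs C7 with C2 and O5 with C3, 50% of the way along the stretch of the path in which the bonds change, the electronic energy at B3LYP-D3(BJ)/def2-SVP in the gas phase lies 23.0 kcal/mol above the complex of the two partners; C7-C2 measures 2.08 Å (bond order 0.44), O5-C3 measures 2.10 Å (0.32).

Where does the transition state lie? The transition state is reached at 51% of the stretch of the path in which the bonds change. The blind forecast that the transition state would be central holds: early or late is judged here by the bond orders: on average the two forming bonds have come 41% of their way at the transition state (early under 40%, late over 60%), which makes it central; the place on the way, in per cent of the stretch, is a second measure.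

The step carries a barrier that comes to 27.5 kcal/mol in electronic energy above the complex of the two partners at ωB97M-V/def2-TZVP//B3LYP-D3(BJ)/def2-SVP in the gas phase. Along the path itself stands a barrier that comes to 23.0 kcal/mol in electronic energy above the complex of the two partners at B3LYP-D3(BJ)/def2-SVP in the gas phase. The blind forecast of 30.0 kcal/mol for the barrier in electronic energy above the complex of the two partners at B3LYP-D3(BJ)/def2-SVP in the gas phase lies 7.0 kcal/mol over the calculated value.

Do C7-C2 and O5-C3 change together or one after the other? C7-C2 reaches half of its change at 53% of the stretch of the path in which the bonds change, and O5-C3 reaches half of its change at 60% of that stretch. As to the sequence, the blind forecast that C7-C2 would change before O5-C3 along the path has the numbers leaning in its favour: they put C7-C2 ahead, though not by enough on every measure for a firm call. On the shape of the path, the forecast that the path would run in one stage holds: along the path the bonds change in one stage.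

Then, for C7-C2 and O5-C3 again, 76% of the way along the stretch of the path in which the bonds change, the electronic energy at B3LYP-D3(BJ)/def2-SVP in the gas phase lies 10.5 kcal/mol above the complex of the two partners; C7-C2 measures 1.78 Å (bond order 0.83), O5-C3 measures 1.86 Å (0.68). The point at 76% of that stretch is not the path's end: its energy stands 37.2 kcal/mol above the minimum at the product end of the path. The step shows a -26.7 kcal/mol reaction energy in electronic energy between the minima at the two ends of the path at B3LYP-D3(BJ)/def2-SVP in the gas phase.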